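Student: In this allyl vinyl ether, which of the two sigma bonds moves first, and how high does the energy get on the way?

Start with what is drawn. The reactant is `C/[CH:4]=[CH:6]/[CH2:7][O:3]/[CH:8]=[CH:2]/C1OCCO1`. O3 is the ether oxygen, and it joins two arms. On one side it is bonded to C8, which is doubly bonded to C2, and C2 carries a five-membered dioxolane ring. On the other side it is bonded to the methylene carbon C7, then comes C6, which is doubly bonded to C4, and C4 carries a methyl group. The product is `C[C@H:4]([CH:6]=[CH2:7])[C@H:2](C1OCCO1)[CH:8]=[O:3]`. Comparing the two drawings, C2-C4 forms and O3-C7 breaks. C8-O3 rises to a double bond, the aldehyde carbonyl, and C7-C6 rises to a double bond, a vinyl end. C2-C8 drops to a single bond, and C6-C4 drops to a single bond. The reacting atoms form a ring of six atoms at the transition state, and its shape is a chair.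

A forecaster who saw only these structures made four guesses. The forecaster reasoned that cleavage of the ether bond leaves allylic stabilisation on both fragments. It reasoned that the methyl group on C4 supports positive character on the allyl arm, so the breaking bond should stretch before the new carbon-carbon bond closes. The forecaster thought that the strong carbonyl of the aldehyde should keep the saddle point near the middle of the path. It expected no intermediate and no hidden shoulder on the way. For the height, the forecaster assumed the usual range of such shifts, and it expected the substituents to lower the value somewhat.

Now walk along the path. Two conventions come in here: what follows is electronic energy at B3LYP-D3(BJ)/def2-SVP in the gas phase wherever nothing else is named, with each barrier counted from the minimum at the reactant end of the path, and the bond orders are of Wiberg's kind, in the IAO basis.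

Look at the two sigma bonds near the top of the profile: at 51% of the stretch of the path in which the bonds change the electronic energy at B3LYP-D3(BJ)/def2-SVP in the gas phase is 25.0 kcal/mol above the minimum at the reactant end of the path, with C2-C4 at 2.31 Å (bond order 0.40), O3-C7 at 2.12 Å (0.25). The location of the saddle point itself is settled as follows: the blind forecast that the transition state would be central holds: judged by how far the bond changes have come, the transition state is central. On the sequence of the two bonds, the forecast that O3-C7 would change before C2-C4 along the path holds: along the path C2-C4 lags behind O3-C7.

Next, go toward the product end and look at the same two distances again, with the new stereocentres at C2 and C4 now being fixed: at 96% of the stretch of the path in which the bonds change the electronic energy at B3LYP-D3(BJ)/def2-SVP in the gas phase is 3.3 kcal/mol above the minimum at the reactant end of the path, with C2-C4 at 1.74 Å (bond order 0.86), O3-C7 at 2.51 Å (0.03). The blind forecast that the path would run in one stage holds: the path has a single stage.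

That leaves your question about the height. The path tops out with a barrier of 25.7 kcal/mol in electronic energy above the minimum at the reactant end of the path at B3LYP-D3(BJ)/def2-SVP in the gas phase. A single-point energy on the same geometries yields a barrier of 32.6 kcal/mol in electronic energy above the minimum at the reactant end of the path at ωB97M-V/def2-TZVP//B3LYP-D3(BJ)/def2-SVP in the gas phase. As to the number put forward from the structures alone, the blind forecast of 26.0 kcal/mol for the barrier in electronic energy above the minimum at the reactant end of the path at B3LYP-D3(BJ)/def2-SVP in the gas phase was 0.3 kcal/mol too high, which counts as a hit.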